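I start with what is drawn: `Clc1cccc(/[CH:5]=[CH:1]\[CH2:3][O:6][CH:8]=[CH2:9])c1`. C5 carries the chlorophenyl ring. C5 is double-bonded to C1, and C1 is joined to the methylene C3. C3 hangs on O6. O6 sits on C8, and C8 is double-bonded to the terminal methylene C9. So I have an allyl end and a vinyl ether end, linked through oxygen.

Now the product: `Clc1cccc([C@H:5]([CH2:9][CH:8]=[O:6])[CH:1]=[CH2:3])c1`. C9 is attached to C5. O6 has left C3. I commit to the bond list. C9-C5 forms. O6-C3 breaks. C8-O6 rises to a double bond, which makes the aldehyde. C3-C1 rises to a double bond, which makes the vinyl group. C9-C8 drops to a single bond. C1-C5 drops to a single bond. C5 becomes a stereocentre bearing the aryl ring, the vinyl group and the chain to the aldehyde.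

At the saddle point the reacting atoms C5, C1, C3, O6, C8 and C9 form a ring of six atoms, and its shape is a boat. The saddle point and the minima on both sides were optimised at B3LYP-D3(BJ)/def2-SVP. Every other level is a single point on those structures.

How high is the barrier, and how does the number differ from level to level? I need a convention for that: unless something else is named, an energy here is an electronic energy at B3LYP-D3(BJ)/def2-SVP in the gas phase, and a barrier is counted from the reactant at its lowest located minimum.

Shifts come ahead of the absolute values. I begin with the level that keeps the basis set of the geometries: set against B3LYP-D3(BJ)/def2-SVP, PBE0-D3(BJ)/def2-SVP//B3LYP-D3(BJ)/def2-SVP raises the barrier, counted from the reactant at its lowest located minimum, by 3.7 kcal/mol, both in electronic energy in the gas phase. Next the same name with the other basis set: set against B3LYP-D3(BJ)/def2-SVP, PBE0-D3(BJ)/def2-TZVP//B3LYP-D3(BJ)/def2-SVP raises the barrier, counted from the reactant at its lowest located minimum, by 1.9 kcal/mol, both in electronic energy in the gas phase. I go on to the third name: set against B3LYP-D3(BJ)/def2-SVP, ωB97X-D/def2-SVP//B3LYP-D3(BJ)/def2-SVP raises the barrier, counted from the reactant at its lowest located minimum, by 8.1 kcal/mol, both in electronic energy in the gas phase. One level remains: set against B3LYP-D3(BJ)/def2-SVP, M06-2X/6-311+G(d,p)//B3LYP-D3(BJ)/def2-SVP raises the barrier, counted from the reactant at its lowest located minimum, by 7.1 kcal/mol, both in electronic energy in the gas phase.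

Now the barriers themselves, same order. The geometry's own level yields a barrier of 34.0 kcal/mol in electronic energy above the reactant at its lowest located minimum at B3LYP-D3(BJ)/def2-SVP in the gas phase. The single points then give a barrier of 37.7 kcal/mol in electronic energy above the reactant at its lowest located minimum at PBE0-D3(BJ)/def2-SVP//B3LYP-D3(BJ)/def2-SVP in the gas phase. Beside it stands a barrier of 36.0 kcal/mol in electronic energy above the reactant at its lowest located minimum at PBE0-D3(BJ)/def2-TZVP//B3LYP-D3(BJ)/def2-SVP in the gas phase. The third name brings a barrier of 42.1 kcal/mol in electronic energy above the reactant at its lowest located minimum at ωB97X-D/def2-SVP//B3LYP-D3(BJ)/def2-SVP in the gas phase. The remaining single point returns a barrier of 41.2 kcal/mol in electronic energy above the reactant at its lowest located minimum at M06-2X/6-311+G(d,p)//B3LYP-D3(BJ)/def2-SVP in the gas phase.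

What separates the two sides of the step in energy? For the geometry's own level I note a reaction energy in electronic energy between the separate, relaxed molecules of the two sides at B3LYP-D3(BJ)/def2-SVP in the gas phase that comes to -13.9 kcal/mol. The next entry is a reaction energy in electronic energy between the separate, relaxed molecules of the two sides at PBE0-D3(BJ)/def2-SVP//B3LYP-D3(BJ)/def2-SVP in the gas phase that comes to -15.4 kcal/mol. With the other basis set I find a reaction energy in electronic energy between the separate, relaxed molecules of the two sides at PBE0-D3(BJ)/def2-TZVP//B3LYP-D3(BJ)/def2-SVP in the gas phase that comes to -14.6 kcal/mol. Then comes a reaction energy in electronic energy between the separate, relaxed molecules of the two sides at ωB97X-D/def2-SVP//B3LYP-D3(BJ)/def2-SVP in the gas phase that comes to -16.5 kcal/mol. I close with a reaction energy in electronic energy between the separate, relaxed molecules of the two sides at M06-2X/6-311+G(d,p)//B3LYP-D3(BJ)/def2-SVP in the gas phase that comes to -14.7 kcal/mol.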